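What bonds change in `CCOC(=O)[C:5]1=[CH:9][S:8][C@@H:7]1C>>CCOC(=O)/[C:5]([CH:9]=[S:8])=[CH:7]\C`, and how does its barrier stand among those of its class? The step drawn here, read from left to right, is a four-electron ring opening of a 2H-thiete. S8-C7 breaks, C9-C5 drops to a single bond, and S8-C9 and C5-C7 each rise to a double bond. The reactant is a four-membered ring of C5, C9, S8 and C7, with its double bond between C5 and C9. C5 bears the ethyl ester group, joined through its carbonyl carbon, C9 bears one hydrogen, and S8 links C9 to C7. C7 is a stereocentre bearing one hydrogen and the methyl group. The product is an open-chain thioaldehyde with the ring gone: S8 is now a terminal sulfur double-bonded to C9, and C7 is an alkene carbon double-bonded to C5, its methyl group cis to the ester group as drawn. Counted from the reactant at its lowest located minimum: electronic energies, gas phase, geometries from B3LYP-D3(BJ)/def2-SVP throughout. From M06-2X/def2-TZVP to ωB97M-V/def2-TZVP this step's barrier goes from 26.5 kcal/mol to 26.3 kcal/mol: by -0.2 kcal/mol. The moves of 106 steps computed alike in its class have the median 0.0 kcal/mol; eight of ten moves range from -0.2 kcal/mol to +0.6 kcal/mol: this step lies at the lower edge of that span. The class's median move is small, 0.0 kcal/mol, so it is the allowance that counts; for a next step of this class computed alike, add the class's median to its barrier at M06-2X/def2-TZVP and allow 0.6 kcal/mol either way for the barrier at ωB97M-V/def2-TZVP: it held in eight of ten or more of these steps. Left as it stands, this step's 26.5 kcal/mol at M06-2X/def2-TZVP lies 0.2 kcal/mol from its barrier at ωB97M-V/def2-TZVP; after the median is added the sum, 26.5 kcal/mol, stands 0.2 kcal/mol away, within the allowance. This step belongs to the 106 steps counted.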